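`[CH:5]#[CH:9].C1CC1O[BH:6]OC1CC1>>C1CC1O[B:6](OC1CC1)[CH:5]=[CH2:9]`

`[CH:5]#[CH:9].FC(F)O[BH:6]OC(F)F>>FC(F)O[B:6](OC(F)F)[CH:5]=[CH2:9]`

Each of the two reactions drawn here, read from left to right, is a hydroboration of an alkyne by a free monomeric borane, boron and hydrogen adding to one side over four centres.

In both reactions the alkyne is ethyne, its two carbons labelled C5 and C9, each with one hydrogen, and in both the boron atom B6 carries the hydrogen H6 and two oxygen atoms. The bond changes are also common to the two: the C5-B6 bond forms, the C9-H6 bond forms, and the B6-H6 bond breaks. The C5-C9 triple bond of ethyne appears as a double bond in each product. The two boron-oxygen bonds are drawn alike on both sides.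

The cyclopropyl member and the difluoromethyl member differ in one group, present twice in each borane, once on each oxygen. In the cyclopropyl member that group is a three-membered carbon ring, joined to oxygen through one ring carbon; in the difluoromethyl member it is a single carbon bearing two fluorines and one hydrogen. The group stands next to neither reacting carbon: an oxygen lies between it and B6, which puts its attached carbon two bonds from B6. Each product is a diester of ethenylboronic acid, in which B6 holds the two oxygens and C5, and C9 is a methylene end carrying the former H6.

Each structure is the one optimised in the gas phase, with the solvent model added by a single-point calculation; a barrier means, for both members, the height above the separated molecules; every barrier below is an electronic energy at B3LYP-D3(BJ)/def2-SVP; at 1.0 kcal/mol or less a gap counts as too close to call.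

The cyclopropyl member comes to a barrier of 29.6 kcal/mol in the gas phase, the difluoromethyl member to one of 18.4 kcal/mol; the difluoromethyl member's is the lower by 11.2 kcal/mol.

In a conductor-like polarizable continuum model of acetonitrile the calculation gives 28.0 kcal/mol for the cyclopropyl member and 16.6 kcal/mol for the difluoromethyl member; the gap is 11.4 kcal/mol, and the lower barrier is the difluoromethyl member's.

With the change of medium the cyclopropyl member's barrier moves by -1.6 kcal/mol and the difluoromethyl member's by -1.8 kcal/mol; the difluoromethyl member's barrier less the cyclopropyl member's makes a gap of -11.2 kcal/mol before the change and of -11.4 kcal/mol after, a move of 0.2 kcal/mol.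

Across 37 counted pairs of 43 reactions in this class, a gap moves by 0.5 kcal/mol in the median where a barrier moves by 1.0 kcal/mol (sizes alone), and by 1.3 kcal/mol or less in eight pairs of ten; among the 30 pairs with a called gap in the gas phase the order is the same in the conductor-like model of acetonitrile for 30, the other way round for none and too close to call for none; this pair is one of those counted.

Should a further pair of this class come up, carry the gap over from the gas phase to the conductor-like model of acetonitrile unchanged and allow 1.3 kcal/mol, which covers eight cases of ten; a single barrier is another matter: its median move, 1.0 kcal/mol, is at least twice the gap's, 0.5 kcal/mol; the 1.3 kcal/mol comes from the spread of the gaps' moves and says nothing of the error of the continuum model.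

Here the gap moves by 0.2 kcal/mol, which is within the allowance of 1.3 kcal/mol; the difluoromethyl member has the lower barrier in the gas phase and in the conductor-like model of acetonitrile alike: the order holds.

How often such an estimate holds was counted on some computed cases of the class; for further cases it may hold less often.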